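Question: how far along its path from the sultine does the saddle point of this step lie, and does that place it with the other steps of its class?

As drawn in `COC(=O)c1ccc([C@H:3]2[CH:2]=[CH:9][CH2:5][O:7][S@@:8]2=O)cc1>>COC(=O)c1ccc(/[CH:3]=[CH:2]\[CH:9]=[CH2:5])cc1.O=[S:8]=[O:7]`, C3 carries one hydrogen and a benzene ring, and that benzene ring bears a methyl ester group at the position para to C3. C3 is also bonded to C2 and to S8. S8 carries one oxygen outside the ring, doubly bonded, and is singly bonded to O7. O7 is bonded to C5, a methylene carbon, and C5 is bonded to C9. C9 and C2 each carry one hydrogen and share the double bond of the reactant. C3 and S8 are both drawn as stereocentres. Going round from C3 through C2, C9, C5 and O7 to S8 closes a ring of six atoms in the reactant.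

The products are the diene `[CH2:5]=[CH:9]/[CH:2]=[CH:3]\c1ccc(C(=O)OC)cc1` and sulfur dioxide `O=S=O`. In the diene, C3 still carries the benzene ring with its ester group, and C5 is a terminal methylene. Across the C3-C2 double bond, the benzene ring and C9 are drawn cis.

The step drawn here, read from left to right, is a retro-hetero-Diels-Alder loss of sulfur dioxide from a sultine to a diene.

The account of the step runs over the labelled atoms. Two bonds break: C3-S8 and C5-O7. The first of these cuts the link between sulfur and the carbon bearing the benzene ring, and the second cuts the link between O7 and the methylene carbon. C3-C2 rises to a double bond. C9-C5 rises to a double bond. C2-C9 drops to a single bond. O7-S8 rises to a double bond, and S8 leaves with O7 and its other oxygen as sulfur dioxide. The benzene ring and the ester group keep all their bonds. In the calculation, the reacting atoms form a ring of six atoms at the saddle point, and the transition state is endo.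

At B3LYP-D3(BJ)/def2-SVP in the gas phase: electronic energies, counted from the minimum at the reactant end of the path; a bond's progress is the share made of its change in Wiberg bond order between the path's two ends.

22.4 kcal/mol is the barrier, +9.7 kcal/mol the reaction energy.

At the saddle point C3-S8 measures 2.40 Å (bond order 0.33) and C5-O7 measures 1.91 Å (bond order 0.44).

At the saddle point the two breaking bonds have come 57% of their way on the mean; its class, 63 steps computed alike, has a median of 56%, with eight of ten from 52% to 57%: this step lies at the upper edge of that span, within a point of its end.

Cut in two at their median reaction energy, +7.4 kcal/mol, these steps part so: the less uphill half has its saddle points at a median of 54%, the other half at 56%: in this class the bonds have come less far at the saddle points of the less uphill steps; this step is of the more uphill half.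

Its class beside two others computed alike, in the order of their median reaction energies; each gives that median and the median of how far the bonds have come at the saddle points: 31 steps of the kind a gas-phase insertion of a singlet carbene into the O-H bond of a single alcohol molecule: -60.7 kcal/mol, 59%; 53 steps of the kind a transfer of two hydrogens from an amine borane to an imine: -19.8 kcal/mol, 38%; this step's own class, 63 steps: +7.4 kcal/mol, 56%.

On a next step of this step's class allow for 4 points to either side of the class's median: eight of ten or more of its steps lie within that; less far the less uphill that next step is.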